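Which bonds change in `CC(C)(c1ccccc1F)[C:1]#[CH:6].Cl[B:2](Cl)[Cl:8]>>CC(C)(c1ccccc1F)/[C:1](=[CH:6]/[Cl:8])[B:2](Cl)Cl`, and how high is its barrier?

C1-B2 and C6-Cl8 have to be made, and B2-Cl8 has to be broken. The step drawn here, read from left to right, is a haloboration of an alkyne, boron and the halogen adding to one side over four centres. Take the two molecules in turn. The first is a terminal alkyne: C1 and C6 are joined by a triple bond, C6 carries one hydrogen, and C1 carries a quaternary carbon. That quaternary carbon bears two methyl groups and a benzene ring, and the ring has a fluorine on the carbon next to the point of attachment. The second molecule is boron trichloride, in which B2 carries three chlorine atoms and nothing else. One of the three is labelled Cl8, and that is the chlorine that passes from boron to carbon. Boron goes to C1, the alkyne carbon with the quaternary substituent, and Cl8 goes to C6, the alkyne carbon with the hydrogen. What is new in the product is the pair of bonds C1-B2 and C6-Cl8, with C1-C6 now drawn as a double bond. C1 bears a dichloroboryl group beside the quaternary carbon, C6 bears Cl8 beside its hydrogen, and the drawing places Cl8 and B2 on the same side of that double bond.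

Counted from the separated molecules: electronic energies, gas phase, geometries from B3LYP-D3(BJ)/def2-SVP throughout. This step's barrier reads 13.1 kcal/mol at B3LYP-D3(BJ)/def2-SVP and 18.3 kcal/mol at B3LYP-D3(BJ)/def2-TZVP, a move by +5.2 kcal/mol. In its class 87 steps are computed alike, median move +4.1 kcal/mol; eight of ten are found in the span from +2.8 kcal/mol to +5.2 kcal/mol: this step lies at the upper edge of that span. For a next step computed alike expect the barrier at B3LYP-D3(BJ)/def2-TZVP within 1.3 kcal/mol of its barrier at B3LYP-D3(BJ)/def2-SVP plus the class's median: for eight of ten or more of the counted steps the allowance was enough. This step's own two misses: 5.2 kcal/mol with nothing added, 1.1 kcal/mol with the median added (17.2 kcal/mol against 18.3 kcal/mol); the second is within the allowance. This step belongs to the 87 steps counted.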